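The forecaster in this case had the two structures, the bonds that change, the level, the medium and the question. It had no number of the calculation. The step before it was `Clc1ccc(C[S:6][O:1][CH2:3][C:8]#[CH:2])cc1>>Clc1ccc(C[S@:6]([CH:2]=[C:8]=[CH2:3])=[O:1])cc1`. The step drawn here, read from left to right, is a [2,3]-sigmatropic rearrangement of a propargylic sulfenate to an allenyl sulfoxide.

The drawings show the connections. In the reactant, S6 carries the chlorobenzyl group and is singly bonded to O1. O1 is joined to the methylene carbon C3, and C3 to C8, which carries a triple bond to the terminal carbon C2. In the product, S6 is bonded to C2 and carries a double bond to O1, while C2, C8 and C3 make up the allene. C2-S6 forms and C3-O1 breaks. As drawn, C8-C3 rises to a double bond, O1-S6 rises to a double bond, and C2-C8 goes from a triple to a double bond. The chlorobenzyl group stays on S6 throughout. The five atoms S6, O1, C3, C8 and C2 form the ring of the transition state. What the drawings leave open is the height of the barrier and the lengths at the transition state.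

The forecaster reasoned that the step should run clearly downhill. It argued that a weak sulfur-oxygen single bond in the sulfenate would give way to a much stronger one in the sulfoxide. It expected the allene to cost little relative to the alkyne lost. From that driving force the forecaster inferred an early transition state. It pictured the new C2-S6 bond only beginning to form and the old C3-O1 bond stretched but still largely intact. The forecaster thought that the sulfur lone pairs would reach the alkyne terminus with little reorganization. Delivery within one molecule should hold the barrier in check as well. The forecaster expected a long forming C2-S6 distance for a large and soft sulfur. The breaking C3-O1 bond should be extended from its normal length only in moderation.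

The calculation takes up the same questions in turn. For the energies of this step, energies are given in electronic energy at ωB97M-V/def2-TZVP//B3LYP-D3(BJ)/def2-SVP in the gas phase, unless something else is named, and a barrier is counted from the minimum at the reactant end of the path. Overall the step comes with a -4.9 kcal/mol reaction energy in electronic energy between the minima at the two ends of the path at ωB97M-V/def2-TZVP//B3LYP-D3(BJ)/def2-SVP in the gas phase. The climb itself comes out as a barrier in electronic energy above the minimum at the reactant end of the path at ωB97M-V/def2-TZVP//B3LYP-D3(BJ)/def2-SVP in the gas phase that comes to 23.3 kcal/mol. The blind forecast of 17.0 kcal/mol for the barrier in electronic energy above the minimum at the reactant end of the path at ωB97M-V/def2-TZVP//B3LYP-D3(BJ)/def2-SVP in the gas phase was 6.3 kcal/mol too low.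

The saddle point on this path has a single imaginary frequency of 382i cm-1. C3-O1 makes up 81% of the stretching of the two forming and breaking bonds in the imaginary mode, and C2-S6 makes up 19% of the stretching of the two forming and breaking bonds in the imaginary mode.

The new bond is headed for C2-S6 measuring 1.83 Å at the product end of the path. The optimised saddle point has C2-S6 measuring 2.31 Å at the transition state. The forecast of 2.45 Å for C2-S6 was 0.14 Å too long, which counts as a hit. The bond that breaks starts from C3-O1 measuring 1.43 Å at the reactant end of the path. The saddle point stretches it to C3-O1 measuring 1.84 Å at the transition state. The forecast of 1.95 Å for C3-O1 was 0.11 Å too long, which counts as a hit.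

Next come bonding and charge, where bond orders are Wiberg bond orders in the IAO basis and charges are IAO charges, at B3LYP-D3(BJ)/def2-SVP. The two bonds that form and break stand at a C2-S6 bond order of 0.39 at the transition state and a C3-O1 bond order of 0.52. The remaining ring bonds show a C8-C3 bond order of 1.38, an O1-S6 bond order of 1.12 and a C2-C8 bond order of 2.38. On the sulfur atom the calculation goes from S6 with a charge of 0.33 e at the reactant end of the path to S6 with a charge of 0.64 e at the transition state. The oxygen atom goes from O1 with a charge of -0.50 e at the reactant end of the path to O1 with a charge of -0.63 e at the transition state.

How far has the step come at the saddle point? C2-S6 has covered 47% of the way to its product bond order, and C3-O1 has covered 46% of the way to its product bond order. The two forming and breaking bonds have made 46% of their change in bond order on average. C2-S6 and C3-O1 are about equally far along at the transition state, and along the path the bonds change in one stage. The blind forecast that the transition state would be early does not hold: this is a central transition state.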